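`[H]/N=C(/[N:5]=[O+]/[H])[N:9]([CH:2]=C)[CH2-:6]`

Before any energy is trusted, what has to happen to the bonds? N5-C2 forms and C2-N9 breaks, so the vinyl group whose attached carbon is C2 leaves N9 and arrives at N5. The reactant is `[H]/N=C(/[N:5]=[O+]/[H])[N:9]([CH:2]=C)[CH2-:6]`. There N9 carries three carbon neighbours: the amidine carbon, the vinyl carbon C2 and the methylene carbon C6, which is drawn with a negative charge. N5 is drawn doubly bonded to an oxygen that bears a hydrogen and a positive charge. The product is `[H]/N=C(/[N:5](O)[CH:2]=C)[N:9]=[CH2:6]`. In it N5 holds a hydroxyl group and the vinyl group, the formal charges are gone, and C6-N9 rises to a double bond.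

What must be known before a barrier can be quoted? Its conventions: barriers are counted from the minimum at the reactant end of the path; unless something else is named they are given in electronic energy, in the gas phase, at B3LYP-D3(BJ)/def2-SVP. The saddle point and the minima on both sides of it were optimised at that level, and every other level named below is a single point on those structures.

How high is the climb at the level of the geometries, and what do the other levels make of the same saddle point? To take them in turn, with the saddle point and the minima on both sides kept as optimised at B3LYP-D3(BJ)/def2-SVP, the barrier in electronic energy above the minimum at the reactant end of the path in the gas phase comes to 28.0 kcal/mol at B3LYP-D3(BJ)/def2-SVP, 27.8 kcal/mol at B3LYP/def2-SVP, 28.1 kcal/mol at M06-2X/def2-TZVP and 26.2 kcal/mol at ωB97M-V/def2-TZVP.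

What of the energy between the two ends of the path? At the level of the optimisation the step has a -43.6 kcal/mol reaction energy in electronic energy between the minima at the two ends of the path at B3LYP-D3(BJ)/def2-SVP in the gas phase. With the dispersion term left off, the result is a -44.0 kcal/mol reaction energy in electronic energy between the minima at the two ends of the path at B3LYP/def2-SVP//B3LYP-D3(BJ)/def2-SVP in the gas phase. The third level yields a -45.5 kcal/mol reaction energy in electronic energy between the minima at the two ends of the path at M06-2X/def2-TZVP//B3LYP-D3(BJ)/def2-SVP in the gas phase. The fourth yields a -46.7 kcal/mol reaction energy in electronic energy between the minima at the two ends of the path at ωB97M-V/def2-TZVP//B3LYP-D3(BJ)/def2-SVP in the gas phase.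

How far does each barrier stand from that of the geometry's own level? Taking the levels in the same order, in electronic energy in the gas phase, the change from B3LYP-D3(BJ)/def2-SVP to B3LYP/def2-SVP//B3LYP-D3(BJ)/def2-SVP moves the barrier, counted from the minimum at the reactant end of the path, by 0.2 kcal/mol, which counts as about the same. Next, in electronic energy in the gas phase, the change from B3LYP-D3(BJ)/def2-SVP to M06-2X/def2-TZVP//B3LYP-D3(BJ)/def2-SVP moves the barrier, counted from the minimum at the reactant end of the path, by 0.1 kcal/mol, which counts as about the same. Finally, in electronic energy in the gas phase, the change from B3LYP-D3(BJ)/def2-SVP to ωB97M-V/def2-TZVP//B3LYP-D3(BJ)/def2-SVP lowers the barrier, counted from the minimum at the reactant end of the path, by 1.8 kcal/mol.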